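The forecaster could see the structures, the level, the medium and which bonds change; it could see no number of the calculation. The step is drawn as `C[Si](C)(C)C[N@H+:8](C)[BH3-:9].O=[C:1]=[O:6]>>C[Si](C)(C)C[N:8](C)[BH2:9].O=[CH:1][OH:6]`. The step drawn here, read from left to right, is a transfer of two hydrogens from an amine borane to carbon dioxide. Partner A is `[BH3-:9][N@@H+:8](C)C[Si](C)(C)C`, which bears H8, H9, N8 and B9, and partner B is `O=[C:1]=[O:6]`, which bears C1 and O6.

What does the drawing hold? In partner A, B9 carries H9, N8 carries H8, and B9 and N8 are joined. N8 also bears a methyl group and a methylene group with a trimethylsilyl group on it. On the right, the former H9 is bonded to C1 and the former H8 to O6, while B9 and N8 remain joined. So H9-C1 and H8-O6 form, and B9-H9 and H8-N8 break.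

What would one predict from this alone? The forecaster reasoned that alkyl donation onto N8 would push electron density through to B9 and make the bonds from boron to hydrogen more hydridic. It reasoned that the same donation would make H8 less acidic. The forecaster judged that carbon dioxide would be a weak electrophile that would have to bend to accept the hydride, and it judged that O6 would be a weak base. The forecaster inferred its barrier from these features. It expected hydride delivery to carbon to lead, with H9-C1 partly made. It expected the proton transfer to lag, with H8 still largely on nitrogen. The forecaster concluded that averaging the advanced transfer against the lagging one would make the transition state central.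

How high is the barrier? Energies are given in electronic energy at ωB97M-V/def2-TZVP//B3LYP-D3(BJ)/def2-SVP in the gas phase and a barrier is counted from the separated molecules, unless something else is named. On the geometries optimised at B3LYP-D3(BJ)/def2-SVP, the saddle point's and those of the minima on both sides, the barrier in electronic energy above the separated molecules in the gas phase comes to 16.6 kcal/mol at B3LYP-D3(BJ)/def2-SVP, 24.6 kcal/mol at B3LYP/6-31G(d), 19.4 kcal/mol at B3LYP-D3(BJ)/6-31G(d), 15.8 kcal/mol at PBE0-D3(BJ)/def2-SVP and 25.1 kcal/mol at ωB97M-V/def2-TZVP. The blind forecast of 28.0 kcal/mol for the barrier in electronic energy above the separated molecules at ωB97M-V/def2-TZVP//B3LYP-D3(BJ)/def2-SVP in the gas phase proved 2.9 kcal/mol too high.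

What does the step cost overall? The two sides differ by a reaction energy that comes to 3.4 kcal/mol between the separate, relaxed molecules of the two sides, in electronic energy at ωB97M-V/def2-TZVP//B3LYP-D3(BJ)/def2-SVP in the gas phase.

The medium comes next. The barrier, counted from the separated molecules, rises by 3.2 kcal/mol on the way from the gas phase into the SMD (solvation model based on density) continuum model of acetonitrile, at B3LYP-D3(BJ)/def2-SVP, in electronic energy. The barrier, counted from the separated molecules, moves by 0.9 kcal/mol on the way from the gas phase into the SMD (solvation model based on density) continuum model of toluene, at B3LYP-D3(BJ)/def2-SVP, in electronic energy: the two values count as about the same.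

What does the path look like? The path runs in one stage. Reaching its summit takes 51.7 kcal/mol of electronic energy to distort partner A into its transition-state shape at B3LYP-D3(BJ)/def2-SVP in the gas phase. Alongside this stands 44.1 kcal/mol of electronic energy to distort partner B into its transition-state shape at B3LYP-D3(BJ)/def2-SVP in the gas phase. Between the pair the calculation has an electronic interaction energy of -79.1 kcal/mol between the two distorted partners at the transition state at B3LYP-D3(BJ)/def2-SVP in the gas phase.

Take the bond to carbon. The optimised geometries show an H9-C1 distance of 1.12 Å at the product end of the path and an H9-C1 distance of 1.21 Å at the transition state. The forecast of 1.45 Å for H9-C1 proved 0.24 Å too long.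

At nitrogen, the geometries give an H8-N8 distance of 1.02 Å at the reactant end of the path and an H8-N8 distance of 1.26 Å at the transition state. The forecast of 1.15 Å for H8-N8 proved 0.11 Å too short.

What of the two remaining bonds? Boron's hydrogen shows a B9-H9 distance of 1.22 Å at the reactant end of the path and a B9-H9 distance of 1.59 Å at the transition state. The oxygen end shows an H8-O6 distance of 0.98 Å at the product end of the path and an H8-O6 distance of 1.24 Å at the transition state.

Where does the charge go? The bond orders are of Wiberg's kind, in the IAO basis and the charges are IAO charges, at B3LYP-D3(BJ)/def2-SVP. Partner A has given up 0.41 e of charge at the transition state, and partner B has taken up 0.41 e of charge at the transition state. Boron carries -0.36 e on B9 at the reactant end of the path and -0.05 e on B9 at the transition state. Carbon carries 0.69 e on C1 at the reactant end of the path and 0.48 e on C1 at the transition state.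

How far have the bonds come? Among those that break, the bond order of H8-N8 at the transition state, 0.45, is larger than that of B9-H9, 0.28. Among those that form, the bond order of H9-C1 at the transition state, 0.64, is larger than that of H8-O6, 0.42. H9-C1 has covered 72% of the way to its product bond order at the transition state, and B9-H9 has covered 72% of the way to its product bond order. H8-O6 has covered 50% of the way to its product bond order, and H8-N8 has covered 50% of the way to its product bond order. B9-H9 is further along than H8-N8 at the transition state. On average the four forming and breaking bonds stand at 61% of their change in bond order at the transition state, with a synchronicity of 0.88 at the transition state. The blind forecast that the transition state would be central does not hold: this is a late transition state.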